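The four reacting atoms of `CO[B:2](OC)[CH2:9][C:3](COC(C)=O)=[O:8]` are boron B2, the methylene carbon C9, the carbonyl carbon C3 and the carbonyl oxygen O8. B2 bears two methoxy groups, each joined to it through oxygen, and its third bond goes to C9. C9 carries two hydrogens and stands between B2 and C3. C3 is double-bonded to O8, single-bonded to C9, and bears an acetoxymethyl group: a methylene joined to the oxygen of an acetate ester. O8 has C3 as its sole bonding partner. The product is `CO[B:2](OC)[O:8][C:3](COC(C)=O)=[CH2:9]`. Here B2 again bears the two methoxy groups, but its third bond goes to O8, which gives boron three oxygen neighbours. O8 now bridges B2 and C3. C9 is a terminal methylene, double-bonded to C3, and C3 bears O8 and the acetoxymethyl group. The product is thus the borate ester of an enol.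

As drawn, from left to right, this step is a 1,3-shift of boron from carbon to oxygen in an alpha-boryl ketone.

Four bonds change, and all of them lie among the four reacting atoms. The B2-O8 bond forms, and the B2-C9 bond breaks. C9-C3 rises to a double bond, and C3-O8 drops to a single bond. Boron therefore exchanges a carbon neighbour for an oxygen neighbour, while the carbon-oxygen double bond of the ketone gives way to a carbon-carbon double bond. Nothing leaves and nothing joins, so reactant and product contain the same atoms and are isomers. Neither structure carries a formal charge. The two methoxy groups stay on B2, the two hydrogens stay on C9, and the acetoxymethyl group stays on C3. No bond within the acetate ester stands among those that change. In both structures as drawn, boron has three neighbours and C3 has three neighbours.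

Counted from the minimum at the reactant end of the path, the energies are electronic, at B3LYP-D3(BJ)/def2-SVP in the gas phase; how far a bond has come is measured by the share made of its change in Wiberg bond order from end to end of the path. This step's barrier is 28.8 kcal/mol and its reaction energy -11.5 kcal/mol. The saddle point has B2-O8 at 1.60 Å (bond order 0.62) and B2-C9 at 1.89 Å (bond order 0.50). The 32 steps of its class, computed alike, have a median of 52% for how far the two forming and breaking bonds have come at the saddle point, and eight of ten lie between 50% and 54%; here it is 52% on the mean: this step lies inside that span. Of these steps the half with a reaction energy of -14.0 kcal/mol or under has its saddle points at a median of 51%, the other half at 52%: within a point of each other: in this class the two halves do not part; this step is of the less downhill half. The 116 classes computed alike, cut in three by their median reaction energies: in the most downhill third (-107.7 kcal/mol to -31.9 kcal/mol) the classes' saddle points lie at a median of 27%, in the middle third at 40%, in the third at the uphill end (-6.0 kcal/mol to +37.8 kcal/mol) at 51%; this step's class, at -14.0 kcal/mol, is of the middle third; for related steps textbooks know this direction, the more downhill the earlier the saddle point, as the Hammond postulate. Within 2 points of the median of this step's class: there lie eight of ten or more of its steps, and so much a next step of the class has to allow for.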